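Start with the ring of six atoms in which the bonds change, and read it straight off the drawing: `CC[N+:1]([B-:4](Cl)(Cl)[CH2:9][CH:2]=[CH2:8])=[CH2:6]>>CC[N:1]([B:4](Cl)Cl)[CH2:6][CH2:8][CH:2]=[CH2:9]`. Walk round it with me. N1 carries an ethyl group, is bonded to B4, and is joined to C6 by a double bond. B4 holds two chlorines and the allyl chain, which starts at C9 and runs through C2 to C8. N1 has a formal plus charge and B4 a formal minus charge. What closes the ring? C8 and C6 share no bond in the reactant, and that gap is the sixth side.

So what has to happen? C8-C6 forms and C9-B4 breaks. C8-C2 drops to a single bond, C2-C9 rises to a double bond, and N1-C6 drops to a single bond. The chain has changed ends: it has let go of boron at C9 and now holds on to C6 through C8. On the right of the arrow the formal charges are gone, and both chlorines still sit on B4. The step drawn here, read from left to right, is a transfer of the allyl group from boron to the imine carbon within the adduct of an allylborane with an imine, over a ring of six, giving an aminoborane. In the calculation, the ring of six at the saddle point is a chair.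

All of this comes from the drawing. What can a drawing not tell you? How high is the barrier? And when one saddle point can be quoted with several numbers, what separates them? Settle the convention first: unless the sentence names something else, read every energy as electronic energy at ωB97M-V/def2-TZVP on geometries from B3LYP-D3(BJ)/def2-SVP in the gas phase and every barrier as measured from the reactant at its lowest located minimum. On its way to the product, the molecule passes a 9.3 kcal/mol barrier in electronic energy above the reactant at its lowest located minimum at ωB97M-V/def2-TZVP//B3LYP-D3(BJ)/def2-SVP in the gas phase.

Is that the only figure for this saddle point? Keep the structures and change the level alone: level after level on the same structures (the saddle point and the minima on both sides, from B3LYP-D3(BJ)/def2-SVP), the barrier in electronic energy above the reactant at its lowest located minimum in the gas phase reads 6.6 kcal/mol at B3LYP-D3(BJ)/def2-SVP, 6.7 kcal/mol at M06-2X/6-31G(d), 8.8 kcal/mol at M06-2X/def2-TZVP, 8.7 kcal/mol at ωB97X-D/6-311+G(d,p) and 9.3 kcal/mol at ωB97M-V/def2-TZVP. Now hold each against the level that made the geometries. Take the first alternative: going from B3LYP-D3(BJ)/def2-SVP to M06-2X/6-31G(d)//B3LYP-D3(BJ)/def2-SVP, in electronic energy in the gas phase, moves the barrier, counted from the reactant at its lowest located minimum, by 0.1 kcal/mol: the two values count as about the same. Now the second: going from B3LYP-D3(BJ)/def2-SVP to M06-2X/def2-TZVP//B3LYP-D3(BJ)/def2-SVP, in electronic energy in the gas phase, raises the barrier, counted from the reactant at its lowest located minimum, by 2.2 kcal/mol. And the third: going from B3LYP-D3(BJ)/def2-SVP to ωB97X-D/6-311+G(d,p)//B3LYP-D3(BJ)/def2-SVP, in electronic energy in the gas phase, raises the barrier, counted from the reactant at its lowest located minimum, by 2.1 kcal/mol.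

What happens when you change the medium and leave the level alone? Begin with one solvent, and the barrier, counted from the reactant at its lowest located minimum, rises by 1.5 kcal/mol on the way from the gas phase into a conductor-like polarizable continuum model of acetonitrile, at B3LYP-D3(BJ)/def2-SVP, in electronic energy. With the second model of that solvent, the barrier, counted from the reactant at its lowest located minimum, rises by 1.4 kcal/mol on the way from the gas phase into the SMD (solvation model based on density) continuum model of acetonitrile, at B3LYP-D3(BJ)/def2-SVP, in electronic energy. Turn to the other solvent, and the barrier, counted from the reactant at its lowest located minimum, moves by 0.9 kcal/mol on the way from the gas phase into a conductor-like polarizable continuum model of toluene, at B3LYP-D3(BJ)/def2-SVP, in electronic energy: the two values count as about the same. With its second model, the barrier, counted from the reactant at its lowest located minimum, moves by 0.5 kcal/mol on the way from the gas phase into the SMD (solvation model based on density) continuum model of toluene, at B3LYP-D3(BJ)/def2-SVP, in electronic energy: the two values count as about the same.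

Where does the step lead, once you are over the saddle point? The step has a reaction energy of -20.4 kcal/mol in electronic energy between the minima at the two ends of the path at B3LYP-D3(BJ)/def2-SVP in the gas phase. The step has a reaction energy of -20.2 kcal/mol in electronic energy between the minima at the two ends of the path at ωB97M-V/def2-TZVP//B3LYP-D3(BJ)/def2-SVP in the gas phase.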